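Student: How high is the barrier of this allyl shift from sulfur to carbon, and what does that number depend on?

Tutor: Start with the drawn reactant, `CS[C:5]([S:8][CH2:7][CH:2]=[CH2:4])=[CH2:3]`. C5 carries two sulfur atoms: S8, which bears the allyl group through C7, and a second sulfur that bears a methyl group. C5 is also doubly bonded to the methylene carbon C3. The allyl chain runs from C7 through C2 to the terminal methylene C4. In the product, `CS[C:5](=[S:8])[CH2:3][CH2:4][CH:2]=[CH2:7]`, C3-C4 forms as a new bond and S8-C7 breaks. C5-S8 rises to a double bond, as does C7-C2. C3-C5 drops to a single bond, and so does C2-C4. The reacting atoms make a ring of six atoms at the transition state, and its shape in the calculation is a boat.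

What would one say from the structures alone? The forecaster reasoned that the methylthio group on C5 pushes electron density toward C3, and it expected this to ease the barrier. The forecaster thought that the weak bond from sulfur to carbon would help as well. Against this, the forecaster argued that the boat shape should cost extra energy over a chair. For the reaction energy, the forecaster judged the new double bond to sulfur to be weak, so that the gain should stay small. It thought that the methylthio group next to the thiocarbonyl would stabilise the product, and it expected a step that releases some energy.

Now the numbers, with one convention: energies are given in electronic energy at ωB97M-V/def2-TZVP//B3LYP-D3(BJ)/def2-SVP in the gas phase, unless something else is named, and a barrier is counted from the reactant at its lowest located minimum. For this saddle point the result is a barrier of 28.1 kcal/mol in electronic energy above the reactant at its lowest located minimum at ωB97M-V/def2-TZVP//B3LYP-D3(BJ)/def2-SVP in the gas phase. On the height of the climb, the blind forecast of 31.0 kcal/mol for the barrier in electronic energy above the reactant at its lowest located minimum at ωB97M-V/def2-TZVP//B3LYP-D3(BJ)/def2-SVP in the gas phase was 2.9 kcal/mol too high. The blind forecast of -9.0 kcal/mol for the reaction energy in electronic energy between the separate, relaxed molecules of the two sides at ωB97M-V/def2-TZVP//B3LYP-D3(BJ)/def2-SVP in the gas phase was 3.3 kcal/mol too high.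

The starting point of the count is one thing the number depends on. Counting from the end of the path itself yields a barrier of 26.1 kcal/mol in electronic energy above the minimum at the reactant end of the path at ωB97M-V/def2-TZVP//B3LYP-D3(BJ)/def2-SVP in the gas phase.

The level of theory is the next. Keeping the structures fixed, on the geometries optimised at B3LYP-D3(BJ)/def2-SVP, the saddle point's and those of the minima on both sides, the barrier in electronic energy above the reactant at its lowest located minimum in the gas phase comes to 19.9 kcal/mol at B3LYP-D3(BJ)/def2-SVP, 25.0 kcal/mol at M06-2X/6-311+G(d,p), 26.3 kcal/mol at M06-2X/def2-TZVP and 28.1 kcal/mol at ωB97M-V/def2-TZVP. Against the level of the geometry, in electronic energy in the gas phase, the change from B3LYP-D3(BJ)/def2-SVP to M06-2X/6-311+G(d,p)//B3LYP-D3(BJ)/def2-SVP raises the barrier, counted from the reactant at its lowest located minimum, by 5.2 kcal/mol. Likewise, in electronic energy in the gas phase, the change from B3LYP-D3(BJ)/def2-SVP to M06-2X/def2-TZVP//B3LYP-D3(BJ)/def2-SVP raises the barrier, counted from the reactant at its lowest located minimum, by 6.4 kcal/mol.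

The medium comes at the end. For the polar solvent, going from the gas phase to the SMD (solvation model based on density) continuum model of acetonitrile at B3LYP-D3(BJ)/def2-SVP, in electronic energy, moves the barrier, counted from the reactant at its lowest located minimum, by 0.3 kcal/mol, which counts as about the same. For toluene, going from the gas phase to the SMD (solvation model based on density) continuum model of toluene at B3LYP-D3(BJ)/def2-SVP, in electronic energy, moves the barrier, counted from the reactant at its lowest located minimum, by 0.4 kcal/mol, which counts as about the same.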